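The bonds to be made and broken carry their atom labels in the reaction as drawn, `c1cc(-[c:4]2nc[cH:5][n:7][n:1]2)co1.Clc1ccc([C:2]#[CH:8])cc1>>Clc1ccc(-[c:2]2[cH:5]cn[c:4](-c3ccoc3)[cH:8]2)cc1.[N:1]#[N:7]`. As drawn, from left to right, this step is a Diels-Alder reaction of a triazine or pyridazine with an alkyne in which dinitrogen leaves in the same kinetic step. From the saddle point the path followed at this level leads down to the aromatic ring and dinitrogen and passes the bicyclic adduct's geometry without stopping at a minimum. The new bonds are C5-C2 and C4-C8, and the bonds that are gone are C5-N7 and N1-C4. Two molecules stand on the left. One is a triazine, a six-membered ring of three carbon and three nitrogen atoms, in which two of the nitrogen atoms are neighbours and the third is bonded to neither of them. Those two neighbours are N1 and N7. C4 lies between N1 and the third nitrogen and bears a furan ring, attached through a furan carbon that has no bond to the furan oxygen. C5 is bonded to N7 and to the remaining ring carbon, and it carries a hydrogen. The other molecule is an alkyne with the triple bond C2-C8: C8 carries a hydrogen, and C2 carries a benzene ring with a chlorine atom para to the alkyne. Two molecules stand on the right as well. One is dinitrogen, in which N1 and N7 are joined by a triple bond. The other is a pyridine, a six-membered ring with one nitrogen atom. Its ring is made up of the third nitrogen of the triazine, C4, C8, C2, C5 and the remaining carbon, in that order. C2-C8 is a ring bond here, C4 bears the furan ring, C2 bears the chlorophenyl group, and C8 and C5 each carry a hydrogen. The comparison is of electronic energies in the gas phase; a reaction energy is the difference between the separate, relaxed molecules of the two sides; one set of geometries, optimised at B3LYP-D3(BJ)/def2-SVP, serves both levels. At B3LYP/def2-SVP this step's reaction energy is -92.2 kcal/mol; at B3LYP-D3(BJ)/def2-SVP it is -96.3 kcal/mol; the shift is -4.1 kcal/mol. For this class (156 counted steps), the median shift is -3.9 kcal/mol, with eight of ten between -5.6 kcal/mol and -2.8 kcal/mol; this step, one of those counted, lies inside that span. Given a further step of the class, the estimate of the reaction energy at B3LYP-D3(BJ)/def2-SVP is the value at B3LYP/def2-SVP less 3.9 kcal/mol, with a margin of 1.7 kcal/mol, that span's farthest reach from its median; it is the shift's spread that the margin measures: how near either level comes to the true value is another matter. Worked on this step, -92.2 kcal/mol less 3.9 kcal/mol makes -96.1 kcal/mol, against -96.3 kcal/mol at B3LYP-D3(BJ)/def2-SVP; the difference, 0.2 kcal/mol, is inside the margin.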